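The forecaster saw the drawn structures, the list of bonds that change, the level and the medium, and it saw no number from the calculation. The step as drawn is `CS(=O)(=O)[N:6]=[N+:4]=[N-:3].COC(=O)[C:2]#[C:9]C(F)(F)F>>COC(=O)[c:2]1[n:3][n:4][n:6](S(C)(=O)=O)[c:9]1C(F)(F)F`. As drawn, from left to right, this step is a 1,3-dipolar cycloaddition of an azide to an alkyne. Partner A is `CS(=O)(=O)[N:6]=[N+:4]=[N-:3]`, which bears N3, N4 and N6, and partner B is `COC(=O)[C:2]#[C:9]C(F)(F)F`, which bears C2 and C9. In partner A the methylsulfonyl group sits on N6, N4 is the central nitrogen and N3 is the terminal one. In partner B the ester group sits on C2 and the trifluoromethyl group on C9, and these two carbons share the triple bond. Two bonds form, N6-C9 and N3-C2. The drawn product carries a five-membered ring made of three nitrogens and two carbons.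

The forecaster began with the energy demand of the step. It reasoned that the sulfonyl group pulled density out of the azide and lowered both of its frontier orbitals. It also reasoned that the ester and the trifluoromethyl group would hold the orbitals of the alkyne low. The pairing of the azide donor orbital with the alkyne acceptor orbital should therefore be weaker than for an alkyl azide. The forecaster expected a somewhat higher electronic barrier for that reason. An alkyne with two such groups was thought to bend easily, which should keep the distortion cost down. An entropic penalty for bringing two molecules together should come on top, and the forecaster judged that these terms would fix the free-energy barrier.

The forecaster expected the two forming bonds to differ in length. It reasoned that N6 was the more nucleophilic end of this azide and that C9 was the more electrophilic alkyne carbon. It also reasoned that contact between the sulfonyl group and the trifluoromethyl group would push N6 and C9 apart. N3 should reach the ester-bearing C2 more freely. The forecaster therefore expected N3-C2 to be the shorter bond and N6-C9 the longer one. It reasoned that both distances would lie far from the final ring bonds, and it concluded that the transition state would be early.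

For the energies that follow, the level is ωB97M-V/def2-TZVP//B3LYP-D3(BJ)/def2-SVP in the gas phase, the energies are given in free energy (harmonic, 1 M) and a barrier is counted from the separated molecules, unless something else is named. The electronic climb divides into two costs of reshaping and one interaction term: the 19.8 kcal/mol of electronic energy to distort partner A, the 9.3 kcal/mol of electronic energy to distort partner B and the electronic interaction energy of -18.0 kcal/mol between them add up to the barrier of 11.1 kcal/mol in electronic energy above the separated molecules at B3LYP-D3(BJ)/def2-SVP in the gas phase. Next comes a barrier that comes to 31.2 kcal/mol above the separated molecules, in free energy (harmonic, 1 M) at ωB97M-V/def2-TZVP//B3LYP-D3(BJ)/def2-SVP in the gas phase. The blind forecast of 26.0 kcal/mol for the barrier in free energy (harmonic, 1 M) above the separated molecules at ωB97M-V/def2-TZVP//B3LYP-D3(BJ)/def2-SVP in the gas phase was 5.2 kcal/mol too low. The step as a whole carries a reaction energy of -46.3 kcal/mol between the separate, relaxed molecules of the two sides, in free energy (harmonic, 1 M) at ωB97M-V/def2-TZVP//B3LYP-D3(BJ)/def2-SVP in the gas phase.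

The geometry of the saddle point is the next question. The optimised structure has an N6-C9 distance of 2.09 Å at the transition state. The forecast of 2.30 Å for N6-C9 was 0.21 Å too long. At the terminal nitrogen of the azide, the calculation has an N3-C2 distance of 2.19 Å. The forecast of 2.20 Å for N3-C2 was 0.01 Å too long, which counts as a hit. N3-C2 at the transition state, 2.19 Å, is longer than N6-C9, 2.09 Å. The forecast that N3-C2 would be the shorter bond does not hold. The finished ring shows an N6-C9 distance of 1.37 Å at the product end of the path and an N3-C2 distance of 1.37 Å.

For what follows on bonding, the charges are IAO charges and the bond orders are of Wiberg's kind, in the IAO basis, at B3LYP-D3(BJ)/def2-SVP. The path has a single stage, and along the path N6-C9 and N3-C2 change together. The bond order of N6-C9 at the transition state, 0.31, and that of N3-C2, 0.29, are about the same. Within the two partners, the saddle point has a bond order of 2.16 for N4-N3 at the transition state and a bond order of 2.42 for C9-C2. N6-C9 stands at 25% of its change in bond order, and N3-C2 stands at 22% of its change in bond order. At the transition state, N6-C9 and N3-C2 are about equally far along, with a synchronicity of 0.93 at the transition state. The two forming bonds have made 24% of their change in bond order on average at the transition state. The blind forecast that the transition state would be early holds: the saddle point is early.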